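Which bonds have to be made and broken in `[CH:2]#[N+:7][CH2-:6].C[C:4](C)=[CH:1]Oc1ccccc1>>C[C:4]1(C)[CH:2]=[N:7][CH2:6][C@H:1]1Oc1ccccc1`?

As drawn, from left to right, this step is a 1,3-dipolar cycloaddition of a nitrile ylide to an alkene.

C2-C4 and C6-C1 are the two bonds that form, and neither partner loses an atom. C4-C1, the double bond of the alkene, drops to a single bond.

What does each molecule bring to these bonds? In the nitrile ylide `[CH:2]#[N+:7][CH2-:6]`, C2 bears one hydrogen and is triply bonded to N7, which carries the formal positive charge. N7 is singly bonded to C6, a methylene end with the formal negative charge. In the alkene `C[C:4](C)=[CH:1]Oc1ccccc1`, C4 bears two methyl groups, while C1 bears one hydrogen and the oxygen of a phenoxy group.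

What is new in the product? A five-membered ring now runs through C2, N7, C6, C1 and C4, and the formal charges are gone. C2 keeps its hydrogen and is doubly bonded to N7 in the ring. C4 bears its two methyl groups between two ring bonds, and C1, a stereocentre as drawn, bears its hydrogen and the phenoxy group.

On geometries from B3LYP-D3(BJ)/def2-SVP throughout: electronic energies in the gas phase, with barriers from the separated molecules.

The barrier of this step: 12.4 kcal/mol at M06-2X/def2-TZVP; 12.2 kcal/mol at ωB97M-V/def2-TZVP; the move, -0.2 kcal/mol. Eight of ten of the 250 steps of its class computed alike show a move between -0.5 kcal/mol and +0.1 kcal/mol, with a median of -0.2 kcal/mol: this step lies inside that span. At -0.2 kcal/mol the class's median move adds little, so the allowance matters most; the barrier at ωB97M-V/def2-TZVP of a next step computed alike is estimated by its barrier at M06-2X/def2-TZVP with the class's median added, give or take 0.3 kcal/mol: the sum lay that near in eight of ten or more of the steps counted. Taken as it is, this step's barrier at M06-2X/def2-TZVP misses the one at ωB97M-V/def2-TZVP by 0.2 kcal/mol; after the median is added the sum, 12.2 kcal/mol, stands 0.0 kcal/mol away, within the allowance. This step belongs to the 250 steps counted.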